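`[CH:4]#[N+:9][O-:2].CC[C:6](C)=[S:3]>>CC[C@@:6]1(C)[O:2][N:9]=[CH:4][S:3]1`

`C=C[C:4]#[N+:9][O-:2].CC[C:6](C)=[S:3]>>C=C[C:4]1=[N:9][O:2][C@:6](C)(CC)[S:3]1`

The pair shown is made of two reactions of a single class: from left to right as drawn, a 1,3-dipolar cycloaddition of a nitrile oxide to a thiocarbonyl group each time.

The single change between the two structures is the group on C4: the hydrogen member carries a hydrogen atom there, the vinyl member a vinyl group. The left-hand side of each reaction holds two molecules. In the nitrile oxide, C4 is triply bonded to N9, which carries a formal positive charge and is bonded to O2, which carries a formal negative charge. The partner, identical in both members, is a thiocarbonyl compound: C6 bears a methyl and an ethyl group and is double-bonded to S3. The right-hand side holds one molecule with a ring of five atoms, running C4, N9, O2, C6, S3 and closing on C4. Two bonds are new there: C4-S3 and O2-C6. No bond is gone outright. C4-N9 drops to a double bond, S3-C6 drops to a single bond, and the formal charges on N9 and O2 are absent. In both members the changed group stands directly on C4, one of the atoms whose bonds change: on the left-hand side at the carbon end of the nitrile oxide, on the right-hand side on the ring carbon between N9 and S3.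

What is compared throughout is the electronic reaction energy in the gas phase; a reaction energy is, for both members, the difference between the separate, relaxed molecules of the two sides, left-hand side subtracted from right-hand side; two reaction energies within 1.0 kcal/mol of each other are too close to call; otherwise the more negative one is named as the lower; reactants and products keep the structures optimised at B3LYP-D3(BJ)/def2-SVP, at whichever level their energy is computed. The reaction energies at B3LYP/def2-SVP are -36.5 kcal/mol (the hydrogen member) and -35.3 kcal/mol (the vinyl member); the difference comes to 1.2 kcal/mol, and the lower value belongs to the hydrogen member. The hydrogen member has a reaction energy of -42.2 kcal/mol at B3LYP-D3(BJ)/def2-SVP, the vinyl member one of -42.8 kcal/mol; neither is named as the lower, since 0.6 kcal/mol is too close to call. Run the vinyl member's reaction forwards and the hydrogen member's backwards, on paper: the energy of that exchange is the vinyl member's reaction energy less the hydrogen member's. Putting B3LYP-D3(BJ)/def2-SVP in place of B3LYP/def2-SVP shifts the hydrogen member's reaction energy by -5.7 kcal/mol and the vinyl member's by -7.5 kcal/mol; with its sign, the difference is +1.2 kcal/mol before and -0.6 kcal/mol after the change, 1.8 kcal/mol apart. The count for this class covers 83 pairs built from 59 reactions: this change of level shifts a reaction energy by 6.5 kcal/mol and the difference within a pair by 1.2 kcal/mol, median sizes; in eight pairs out of ten the difference changes by at most 1.5 kcal/mol; 66 pairs can be ranked at B3LYP/def2-SVP, and at B3LYP-D3(BJ)/def2-SVP the ranking is unchanged in 51, reversed in none and lost, as too close, in 15; that count includes this pair. Given a further pair from this class, no correction is applied: the difference at B3LYP/def2-SVP is taken over at B3LYP-D3(BJ)/def2-SVP, and eight times out of ten that misses by 1.5 kcal/mol or less; the lower member stays the lower in 51 of 66 pairs that can be ranked; one reaction energy alone shifts by 6.5 kcal/mol in the median, at least double the 1.2 kcal/mol of a difference; whether either level is right in itself, these counts do not say. For this pair the rule is off by 1.8 kcal/mol, a miss outside the 1.5 kcal/mol that covers eight pairs in ten; and a ranking is possible at B3LYP/def2-SVP (the hydrogen member lower) but not at B3LYP-D3(BJ)/def2-SVP.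

How often such an estimate holds was counted on some computed cases of the class; for further cases it may hold less often.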